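A: Both sides of this step share every bond and every ring, and one drawing serves for both: `[O:8]=[C:2]([NH:3][c:4]1[cH:7]cc(-c2ccccc2)nc1)[CH2:5][S:6]c1nc2c(SCC2)c(=O)n1-c1ccccc1`.

B: The fused core is common ground: a six-membered ring with two nitrogens and a carbonyl, a phenyl group on one of those nitrogens, and a five-membered ring holding a sulfur atom fused to its edge. From that core S6 runs to the methylene C5, and C5 to the carbonyl carbon C2.

A: The step is a rotation about the bond from carbon to nitrogen of an N-aryl amide.

B: Look at what sits on that bond. C2 carries O8 and C5. N3 carries H3 and C4, and C4 belongs to a six-membered ring with one ring nitrogen, a phenyl group on the carbon beside that nitrogen, and C7 as a ring neighbour of C4.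

A: The neural network potential OrbMol v2 gave both geometries and energies.

B: The drawing leaves plenty open. Which group on N3 faces O8 at each end? Where do those groups go at the top? Does N3 stay flat there, and how far does C2-N3 stretch?

A: C4 and H3 trade places: C4 is on the side of O8 in the starting form, H3 in the final form. At the top of the barrier the dihedral angle O8-C2-N3-H3 comes to 68°; it is about -170° in the starting form and about 5° in the final form. The torsion angle O8-C2-N3-C4 runs from about -15° in the starting form to -60° at the top of the barrier and to about -175° in the final form.

B: At the top of the barrier both groups on N3 lean toward O8, one on each face of the carbonyl plane.

A: At the top of the barrier C2-N3 comes to 1.45 Å; it is 1.37 Å in the starting form and 1.37 Å in the final form. C2-O8 passes from 1.21 Å in the starting form to 1.19 Å at the top of the barrier and to 1.21 Å in the final form. The sum of the three bond angles at N3 goes from 355° in the starting form to about 340° at the top of the barrier and to 360° in the final form.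

B: Which neighbouring bonds join in?

A: C2-C5 turns as well on the way. The dihedral angle O8-C2-C5-S6 reads -4° at the top of the barrier, against about 45° in the starting form and about 25° in the final form. N3-C4 turns as well on the way. The departure from flat about N3-C4 moves from about 15° in the starting form to about 40° at the top of the barrier and to about 60° in the final form.

B: OrbMol v2 imitates ωB97M-V with def2-TZVPD.

A: What does the whole passage cost?

B: The measure is gas-phase electronic energy, from the starting form.

A: The path holds a climb of 16.5 kcal/mol to the saddle point and a barrier of 13.6 kcal/mol for the way back.

B: The path was followed from a single starting conformer.

A: The step ends 2.9 kcal/mol above its start.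

B: Only one of the two paths over the top was computed.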